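`C[C:1]1=[CH:9][C@H:8]2[C:3](=O)[O:5][C@@H:11]1[CH:6]=[C:4]2c1ccccn1>>C[c:1]1[cH:9][cH:8][c:4](-c2ccccn2)[cH:6][cH:11]1.O=[C:3]=[O:5]`

`C[C:1]1=[CH:9][C@H:8]2[C:3](=O)[O:5][C@@H:11]1[CH:6]=[C:4]2C(F)(F)F>>C[c:1]1[cH:9][cH:8][c:4](C(F)(F)F)[cH:6][cH:11]1.O=[C:3]=[O:5]`

The two reactions drawn here belong to one class: read from left to right, each is a retro-Diels-Alder loss of carbon dioxide from the bicyclic adduct of a 2-pyrone and an alkyne.

The two structures differ at one place, the group on C4: the 2-pyridyl member carries a pyridine ring there, joined through the carbon next to its nitrogen, and the trifluoromethyl member carries a carbon with three fluorines on it. Everything else in the two reactants is the same, and the rest of this description covers both members.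

Each reactant has two bridgehead carbons, C8 and C11, each with one hydrogen, and three two-atom bridges join them. One bridge is a carbon-carbon double bond between C9 and C1, with C9 bonded to C8, C1 bonded to C11, and a methyl group on C1. The second is a carbon-carbon double bond between C4 and C6, with C4 bonded to C8 and C6 bonded to C11. The third is a cyclic ester, with the carbonyl carbon C3 on C8 and the ring oxygen O5 on C11.

Two bonds break, C8-C3 and C11-O5, and these are the two links that hold the ester bridge to the bridgeheads. O5-C3 rises to a double bond. The changed group stands on C4, which belongs to neither breaking bond: C4 is bonded directly to C8, and C6 lies between C4 and C11. The products are carbon dioxide, from C3, O5 and the carbonyl oxygen, and a benzene ring made up of C1, C9, C8, C4, C6 and C11, with the methyl group on C1 and the changed group opposite it on C4.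

The energies in both media rest on the geometries optimised in the gas phase; for either member a barrier is the height above the reactant at its lowest located minimum; the numbers compared are electronic energies at B3LYP-D3(BJ)/def2-SVP; two barriers that lie 1.0 kcal/mol or less apart count as too close to call.

The 2-pyridyl member's barrier stands at 14.9 kcal/mol and the trifluoromethyl member's at 16.1 kcal/mol in the gas phase: the 2-pyridyl member has the lower barrier, by 1.2 kcal/mol.

In a conductor-like polarizable continuum model of toluene the barrier is 14.4 kcal/mol for the 2-pyridyl member and 15.6 kcal/mol for the trifluoromethyl member; the gap is 1.2 kcal/mol, and the lower barrier is the 2-pyridyl member's.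

With the change of medium the 2-pyridyl member's barrier moves by -0.5 kcal/mol and the trifluoromethyl member's by -0.5 kcal/mol; the gap, the trifluoromethyl member's barrier less the 2-pyridyl member's, stays at +1.2 kcal/mol: unchanged to the tenth.

Taking the counted pairs of the class together, 329 pairs of 247 reactions, a gap moves by 0.2 kcal/mol in the median where a barrier moves by 0.5 kcal/mol (sizes alone), and by 0.4 kcal/mol or less in eight pairs of ten; taken over the 129 pairs whose gap is called in the gas phase: the same order in the conductor-like model of toluene in 115, the other order in none, too close to call in 14; this pair is one of those counted.

For a further pair of this class, the gap in the conductor-like model of toluene is estimated as the gap in the gas phase, plus or minus 0.4 kcal/mol in eight cases of ten; against a gap's 0.2 kcal/mol, a barrier's own median move is 0.5 kcal/mol: twice as much or more; these numbers leave aside how near the continuum model comes to the truth.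

For this pair the gap's move is 0.0 kcal/mol: within the 0.4 kcal/mol that covers eight cases of ten; the 2-pyridyl member has the lower barrier in the gas phase and in the conductor-like model of toluene alike: the order holds.

How often such an estimate holds was counted on some computed cases of the class; for further cases it may hold less often.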